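What sits at the reacting atoms of `N/[N:9]=[C:7]1\N[CH:5]1[CH:3]=O>>N[N:9]([CH:3]=O)[C:7]1=[CH:5]N1`? C5 carries a formyl group through C3, along with one hydrogen and the ring nitrogen. C7, its neighbour in the ring, carries the double bond to N9 outside the ring, and N9 carries an amino group.

By its class are meant the steps of two public data sets, computed anew, that share its pattern of bonds formed, broken and changed in order between the same elements.

What is the reactant? In `N/[N:9]=[C:7]1\N[CH:5]1[CH:3]=O`, C5, C7 and a nitrogen bearing one hydrogen close a three-membered ring, an aziridine ring. C3 is the carbon of an aldehyde group: it bears one hydrogen and a double bond to oxygen, and its third bond runs to the ring carbon C5. Both ends of the step are neutral and hold the same atoms, so the step is an isomerisation of one molecule.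

Which bonds change? One bond forms and one breaks. C3-N9 forms as the new bond, and C5-C3 breaks, so the formyl group passes from carbon to nitrogen. Two further bonds change their order: C5-C7 rises to a double bond, and C7-N9 drops to a single bond. At the saddle point, C3, C5, C7 and N9 form a ring of four atoms.

Which bonds stay as drawn? The nitrogen-nitrogen bond, the two bonds to the ring nitrogen and the carbon-oxygen double bond of the formyl group stand on both sides.

What is new in the product? In `N[N:9]([CH:3]=O)[C:7]1=[CH:5]N1`, the three-membered ring now holds a carbon-carbon double bond, and N9 bears the formyl group, the amino group and the ring carbon C7, each by a single bond.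

Barriers from the minimum at the reactant end of the path, in electronic energy, in the gas phase, on geometries optimised at B3LYP-D3(BJ)/def2-SVP. The barrier of this step: 73.7 kcal/mol at M06-2X/def2-TZVP; 72.9 kcal/mol at ωB97M-V/def2-TZVP; the move, -0.8 kcal/mol. The 282 steps of its class computed alike show -0.1 kcal/mol in the median for that change, eight of ten between -0.8 kcal/mol and +1.0 kcal/mol: this step lies at the lower edge of that span. The class's median move, -0.1 kcal/mol, is small: what counts on a next step of this class computed alike is the allowance: the barrier at M06-2X/def2-TZVP with the median added came within 1.1 kcal/mol of the barrier at ωB97M-V/def2-TZVP in eight of ten or more of these steps. This step's own sum, 73.6 kcal/mol, misses its barrier at ωB97M-V/def2-TZVP by 0.7 kcal/mol: within the allowance; with nothing added the two barriers lie 0.8 kcal/mol apart; this step is itself among the 282 steps counted.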